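What can be read off the drawing before anything is calculated? The methyl member is `CO[c:5]1[cH:4][cH:9]c(=O)o[cH:1]1.C[C:8]#[CH:7]>>CO[C:5]1=[CH:4][C@@H:9]2C(=O)O[C@H:1]1[C:8](C)=[CH:7]2`. The ring of `CO[c:5]1[cH:4][cH:9]c(=O)o[cH:1]1` has six atoms, five carbons and one oxygen. C9 stands next to the lactone carbonyl, C1 stands next to the ring oxygen, and C5 carries a methoxy group. The partner is an alkyne: C7 bears a hydrogen and C8 bears the group that varies. In the methoxy member the partner is `[CH:7]#[C:8]OC`, with a methoxy group on C8 where the other member has its methyl group. The ring is the same in both members. Two bonds form, C9-C7 and C1-C8, and the varied group stands on C8, an atom that gains a bond.

Before any energy is named, what should that group do? The forecaster reasoned that the lactone carbonyl leaves the ring short of electrons overall and, mistakenly, that it makes C9 the ring's most electrophilic end; the end that this carbonyl makes electrophilic is the far one, C1. The forecaster reasoned that a methoxy oxygen on C8 would push charge onto C7 and enrich the carbon that meets C9. The forecaster thought that a methyl group on C8 would offer only weak donation. It judged that the methyl alkyne would stay a rather inert partner. The forecaster concluded that the methoxy member would have the clearly lower barrier, and it guessed a definite size for the gap.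

What follows is electronic energy at ωB97M-V/def2-TZVP on geometries from B3LYP-D3(BJ)/def2-SVP in the gas phase wherever nothing else is named, with each barrier counted from the separated molecules. Take the ranking of the two barriers: the blind forecast that the methoxy member would have the lower barrier holds: the barrier in electronic energy above the separated molecules at ωB97M-V/def2-TZVP//B3LYP-D3(BJ)/def2-SVP in the gas phase for the methoxy member, 20.1 kcal/mol, is lower than that for the methyl member, 23.3 kcal/mol. In the calculation, the barrier in electronic energy above the separated molecules at ωB97M-V/def2-TZVP//B3LYP-D3(BJ)/def2-SVP in the gas phase of the methoxy member lies 3.2 kcal/mol below that of the methyl member. On the size of that gap, the blind forecast of 4.0 kcal/mol for the gap by which the methoxy member would lie below the other, both barriers taken in electronic energy above the separated molecules at ωB97M-V/def2-TZVP//B3LYP-D3(BJ)/def2-SVP in the gas phase, came out 0.8 kcal/mol too large, which counts as a hit.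

What has to be known next is where each forming bond stands at the transition state of each member. Bond orders are Wiberg bond orders in the IAO basis, at B3LYP-D3(BJ)/def2-SVP. One bond to ask about is C1-C8, on the very carbon that bears the varied group. The share of its change in bond order that C1-C8 has made at the transition state of the methoxy member, 40%, is larger than that at the transition state of the methyl member, 34%. And C9-C7, which closes on the carbon bearing the hydrogen? The share of its change in bond order that C9-C7 has made at the transition state of the methoxy member, 23%, is smaller than that at the transition state of the methyl member, 30%. How far have the two bonds come on average? The mean share of their change in bond order that the two forming bonds have made at the transition state of the methyl member, 32%, and that at the transition state of the methoxy member, 31%, are about the same. Where does that place the transition state on the path? The transition state is early in both members. Within the methoxy member, at the transition state of the methoxy member, C1-C8 is further along than C9-C7. How evenly do the two bonds change in each member? The synchronicity at the transition state of the methoxy member, 0.74, is smaller than that at the transition state of the methyl member, 0.93.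

Where does each step end? The reaction energy in electronic energy between the separate, relaxed molecules of the two sides at ωB97M-V/def2-TZVP//B3LYP-D3(BJ)/def2-SVP in the gas phase for the methyl member, -44.0 kcal/mol, is higher than that for the methoxy member, -55.2 kcal/mol. And the barriers at the geometry's own level? The barrier in electronic energy above the separated molecules at B3LYP-D3(BJ)/def2-SVP in the gas phase for the methoxy member, 15.7 kcal/mol, is lower than that for the methyl member, 19.2 kcal/mol.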